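In `FC(F)(F)[C:8]#[N+:5][O-:1].COC(=O)[C:3]#[C:9]C(F)(F)F>>COC(=O)[c:3]1[o:1][n:5][c:8](C(F)(F)F)[c:9]1C(F)(F)F`, which bonds have to be made and which broken, going by the atom labels? The step drawn here, read from left to right, is a 1,3-dipolar cycloaddition of a nitrile oxide to an alkyne. Start with the partners. The nitrile oxide `[O-:1][N+:5]#[C:8]C(F)(F)F` has the atoms C8, N5 and O1 in a row: C8-N5 is a triple bond, N5 carries a formal positive charge, O1 carries a formal negative charge, and C8 bears a trifluoromethyl group. The alkyne `COC(=O)[C:3]#[C:9]C(F)(F)F` has its triple bond between C3 and C9. What sits on those two carbons? C3 bears a methyl ester group and C9 a trifluoromethyl group. Now the new bonds. Two bonds form: C8-C9 joins the carbon of the nitrile oxide to the alkyne carbon with the trifluoromethyl group, so each end of that bond carries a trifluoromethyl group, and O1-C3 joins the oxygen to the alkyne carbon with the ester group. And what breaks? Between these atoms, nothing comes apart as drawn: C8-N5 drops to a double bond, and C3-C9 drops to a double bond. The formal charges are gone in the product `COC(=O)[c:3]1[o:1][n:5][c:8](C(F)(F)F)[c:9]1C(F)(F)F`, an isoxazole, a five-membered ring that runs O1, N5, C8, C9, C3. A solvent model enters by single points alone, on the geometries optimised in the gas phase; as its zero a barrier has the separated molecules; barriers are told in electronic energy, at B3LYP-D3(BJ)/def2-SVP. This step's barrier stands at 6.7 kcal/mol in the gas phase and at 7.9 kcal/mol in a conductor-like polarizable continuum model of acetonitrile, and the shift is +1.2 kcal/mol. Among the steps counted for the class, 285 in all, the barrier shifts by a median of +2.0 kcal/mol, in eight of ten steps by +1.1 kcal/mol to +2.9 kcal/mol; this step, itself counted, lies within that span. For a further step that belongs to this class, the barrier in the conductor-like model of acetonitrile is estimated as the one in the gas phase plus 2.0 kcal/mol; the margin on that is 0.9 kcal/mol, the span's greatest distance from the median; the margin tells how well the one medium's barrier can stand in for the other's, nothing on the continuum model's accuracy. For the step at hand, 6.7 kcal/mol plus 2.0 kcal/mol gives 8.7 kcal/mol, and the calculation in the conductor-like model of acetonitrile has 7.9 kcal/mol; the two lie 0.8 kcal/mol apart, inside the margin; without the 2.0 kcal/mol of the rule the gap is 1.2 kcal/mol.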